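`C1([C@@](c2ccccc2)(O)C(CN2CC[N:9](CC(=C)C)CC2)=O)CCC1.C=C[CH2:4][Br:5]`

What does it cost to bond N9 to C4 and remove Br5 from that carbon in this single step, `C1([C@@](c2ccccc2)(O)C(CN2CC[N:9](CC(=C)C)CC2)=O)CCC1.C=C[CH2:4][Br:5]>>CC(=C)C[N+:9]1([CH2:4]C=C)CCN(CC1)CC(=O)[C@@](C1CCC1)(O)c1ccccc1.[Br-:5]`? The drawing shows a displacement of halide from an alkyl halide by a tertiary amine. The substrate contains a six-membered ring with two nitrogen atoms placed opposite each other. N9 is one of these ring nitrogens; besides its two ring carbons it bears a methylene group attached to an alkene carbon that also carries a methyl group and a terminal methylene group. It has no hydrogen. The other ring nitrogen bears a methylene group attached to a ketone carbonyl, and the carbonyl carbon is bonded to a carbon holding a hydroxyl, a phenyl and a cyclobutyl group. In the allyl bromide, C4 is a methylene carbon bonded to a vinyl group and to Br5. One bond forms, N9-C4, and one breaks, C4-Br5. In the product N9 carries four carbon groups and Br5 is a bromide anion. The ketone, the hydroxyl group and both alkenes appear unchanged on the two sides of the drawing.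

Here, Wiberg bond orders and charges are from GFN2-xTB. How long are the two changing bonds at the transition state, what bond order does each carry there, and how do the three reacting atoms line up? Two lengths give the scale: the allyl bromide has C4-Br5 of length 1.96 Å in the path's first minimum, and the product has N9-C4 measuring 1.52 Å at the path's product end. The saddle point has N9-C4 at 1.98 Å and C4-Br5 at 2.57 Å at the saddle point. The atoms N9, C4 and Br5 form an angle N9-C4-Br5 of 161° at the transition state. The same structure has N9-C4 with a bond order of 0.35 at the saddle point and C4-Br5 with a bond order of 0.44. Which molecule gives up charge in this structure? The substrate has given up charge at the transition state, and the allyl bromide has taken up charge at the transition state.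

The opening question remains. A neural network potential named OrbMol v2 gave geometries and energies. Throughout, the zero is the separated molecules, in gas-phase free energy (Grimme's treatment of low modes, 298 K, 1 atm), unless said otherwise. The calculation gives this step a barrier of 36.0 kcal/mol. The path was traced from one starting conformer. The potential aims to copy ωB97M-V in def2-TZVPD.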